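`C/[C:6]([O:8]N)=[C:5](\N)[C:3]#N`

Four atoms make up the ring in which the bonds change at the saddle point: C3, C5, C6 and O8. In the reactant `C/[C:6]([O:8]N)=[C:5](\N)[C:3]#N`, C6 and C5 are joined by a double bond. C6 carries a methyl group and O8, which in turn bears an amino group. C5 carries an amino group of its own and the cyano carbon C3.

What has to happen for `C[C:6]#[C:5]N` and `N#[C:3][O:8]N` to come out of this molecule? The cyano group moves from carbon to oxygen. C5-C3 breaks and C6-O8 breaks, while O8-C3 forms. What remains of the alkene keeps its methyl group and its amino group, and C6-C5 rises to a triple bond. One molecule thus becomes two, an aminoalkyne and a fragment in which O8 links the cyano carbon to nitrogen.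

On what footing do the energies stand? For everything that comes next, the level is B3LYP-D3(BJ)/def2-SVP in the gas phase and the energies are given in electronic energy, unless something else is named; a barrier is counted from the minimum at the reactant end of the path. The saddle point and the minima on both sides of it were optimised there, and each of the other levels is a single point on those geometries.

How much does the height of this saddle point move when the level is changed, and in which direction? That is the open question, and it is taken one level at a time.

Start with the level that keeps the basis set of the optimisation. According to the calculation, going from B3LYP-D3(BJ)/def2-SVP to B3LYP/def2-SVP//B3LYP-D3(BJ)/def2-SVP, in electronic energy in the gas phase, moves the barrier, counted from the minimum at the reactant end of the path, by 0.2 kcal/mol, which counts as about the same.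

What happens on the way to the next level, with another name and another basis set? Here the calculation finds that going from B3LYP-D3(BJ)/def2-SVP to M06-2X/def2-TZVP//B3LYP-D3(BJ)/def2-SVP, in electronic energy in the gas phase, raises the barrier, counted from the minimum at the reactant end of the path, by 8.1 kcal/mol.

And the remaining level? For it the calculation finds that going from B3LYP-D3(BJ)/def2-SVP to ωB97M-V/def2-TZVP//B3LYP-D3(BJ)/def2-SVP, in electronic energy in the gas phase, raises the barrier, counted from the minimum at the reactant end of the path, by 6.2 kcal/mol.

Where do the barriers themselves stand, taken in the same order? The calculation gives a barrier of 78.1 kcal/mol in electronic energy above the minimum at the reactant end of the path at B3LYP-D3(BJ)/def2-SVP in the gas phase. Next it gives a barrier of 77.9 kcal/mol in electronic energy above the minimum at the reactant end of the path at B3LYP/def2-SVP//B3LYP-D3(BJ)/def2-SVP in the gas phase. Then comes, again from the calculation, a barrier of 86.2 kcal/mol in electronic energy above the minimum at the reactant end of the path at M06-2X/def2-TZVP//B3LYP-D3(BJ)/def2-SVP in the gas phase. The remaining single point gives a barrier of 84.3 kcal/mol in electronic energy above the minimum at the reactant end of the path at ωB97M-V/def2-TZVP//B3LYP-D3(BJ)/def2-SVP in the gas phase.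

How do the two ends of the path lie relative to each other? The calculation gives a reaction energy in electronic energy between the minima at the two ends of the path at B3LYP-D3(BJ)/def2-SVP in the gas phase that comes to 51.4 kcal/mol. The next level gives a reaction energy in electronic energy between the minima at the two ends of the path at B3LYP/def2-SVP//B3LYP-D3(BJ)/def2-SVP in the gas phase that comes to 49.5 kcal/mol. After that the calculation gives a reaction energy in electronic energy between the minima at the two ends of the path at M06-2X/def2-TZVP//B3LYP-D3(BJ)/def2-SVP in the gas phase that comes to 46.9 kcal/mol. The remaining level gives a reaction energy in electronic energy between the minima at the two ends of the path at ωB97M-V/def2-TZVP//B3LYP-D3(BJ)/def2-SVP in the gas phase that comes to 49.4 kcal/mol.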